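Bonds to account for in `O=C(C(F)(F)F)[C:1]#[N+:4][S-:7].C/[CH:8]=[N:5]/C>>C[C@@H:8]1[C:1](C(=O)C(F)(F)F)=[N:4][S:7][N:5]1C`: C1-C8 forms and S7-N5 forms, and no bond is drawn as breaking. C8-N5 drops to a single bond. C1-N4 is drawn triple on the left and double on the right. Reading the left side, C1 carries the carbonyl group with its trifluoromethyl group and is joined to N4, and N4 is joined to S7, with the formal plus on N4 and the formal minus on S7. In the other partner, C8 carries a methyl group and a hydrogen, and N5 carries a methyl group. The product ring has five members: C1, N4, S7, N5 and C8. The step drawn here, read from left to right, is a 1,3-dipolar cycloaddition of a nitrile sulfide to an imine. This way round is computed here as a rival to the other one; whether partners of these two kinds take it in an experiment is not said here.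

What is open: how high is the saddle point between these two ends, and how far does that figure differ from one level to another while the structures stay put? And how far does the reaction energy differ on those same structures? The saddle point and the minima on both sides were optimised at B3LYP-D3(BJ)/def2-SVP, and every other level here is a single point on those geometries. Convention for these notes: the level is B3LYP-D3(BJ)/def2-SVP in the gas phase and the energies are given in electronic energy, unless something else is named; a barrier is counted from the separated molecules.

Starting from the geometry's own level, the calculation has a barrier of 7.3 kcal/mol in electronic energy above the separated molecules at B3LYP-D3(BJ)/def2-SVP in the gas phase. Now the single points, one name at a time. The one sharing its basis set with the geometry's level comes to a barrier of 16.2 kcal/mol in electronic energy above the separated molecules at B3LYP/def2-SVP//B3LYP-D3(BJ)/def2-SVP in the gas phase. Two further single points share a functional name and differ in basis set. One of them gives a barrier of 11.5 kcal/mol in electronic energy above the separated molecules at M06-2X/6-311+G(d,p)//B3LYP-D3(BJ)/def2-SVP in the gas phase. The other gives a barrier of 13.3 kcal/mol in electronic energy above the separated molecules at M06-2X/def2-TZVP//B3LYP-D3(BJ)/def2-SVP in the gas phase. The remaining name brings a barrier of 12.0 kcal/mol in electronic energy above the separated molecules at ωB97M-V/def2-TZVP//B3LYP-D3(BJ)/def2-SVP in the gas phase.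

Now the two ends themselves, the relaxed molecules of each side. The geometry's own level yields a reaction energy of -34.3 kcal/mol in electronic energy between the separate, relaxed molecules of the two sides at B3LYP-D3(BJ)/def2-SVP in the gas phase. The single points, in the same order, open with a reaction energy of -25.0 kcal/mol in electronic energy between the separate, relaxed molecules of the two sides at B3LYP/def2-SVP//B3LYP-D3(BJ)/def2-SVP in the gas phase. Next comes a reaction energy of -40.9 kcal/mol in electronic energy between the separate, relaxed molecules of the two sides at M06-2X/6-311+G(d,p)//B3LYP-D3(BJ)/def2-SVP in the gas phase. Its partner in name has a reaction energy of -41.0 kcal/mol in electronic energy between the separate, relaxed molecules of the two sides at M06-2X/def2-TZVP//B3LYP-D3(BJ)/def2-SVP in the gas phase. The list closes with a reaction energy of -45.9 kcal/mol in electronic energy between the separate, relaxed molecules of the two sides at ωB97M-V/def2-TZVP//B3LYP-D3(BJ)/def2-SVP in the gas phase.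

Back to the barrier: how far does each level sit from the geometry's own? Take the dispersion term by itself to begin with. At B3LYP-D3(BJ)/def2-SVP, in electronic energy, the D3(BJ) dispersion term lowers the barrier, counted from the separated molecules, by 8.9 kcal/mol. Turning to the other names, set against B3LYP-D3(BJ)/def2-SVP, M06-2X/6-311+G(d,p)//B3LYP-D3(BJ)/def2-SVP raises the barrier, counted from the separated molecules, by 4.2 kcal/mol, both in electronic energy in the gas phase. With the other basis set, set against B3LYP-D3(BJ)/def2-SVP, M06-2X/def2-TZVP//B3LYP-D3(BJ)/def2-SVP raises the barrier, counted from the separated molecules, by 6.0 kcal/mol, both in electronic energy in the gas phase. And for the remaining name, set against B3LYP-D3(BJ)/def2-SVP, ωB97M-V/def2-TZVP//B3LYP-D3(BJ)/def2-SVP raises the barrier, counted from the separated molecules, by 4.7 kcal/mol, both in electronic energy in the gas phase.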